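`O=[N+]([O-])c1ccc([C:2]([CH:1]=[CH2:8])=[N+:9]=[N-:6])cc1`

The bond C8-N6 has to be made, and none has to be broken outright, in the reaction `O=[N+]([O-])c1ccc([C:2]([CH:1]=[CH2:8])=[N+:9]=[N-:6])cc1>>O=[N+]([O-])c1ccc([C:2]2=[CH:1][CH2:8][N:6]=[N:9]2)cc1`. The step drawn here, read from left to right, is a 1,5-electrocyclisation of a vinyldiazo compound to a 3H-pyrazole. The reactant is an open-chain substituent on a benzene ring, with a nitro group at the para position of that ring. Its central carbon, C2, carries three things: the para-nitrophenyl group, the vinyl group made up of C1 and C8, and the diazo unit. In that unit N9 stands next to C2 with a formal positive charge, and the terminal atom N6 has a formal negative charge. C1 bears one hydrogen, and C8, the methylene end of the vinyl group, bears two. The product contains a five-membered ring of C2, C1, C8, N6 and N9, in which the two nitrogen atoms are adjacent and carry no formal charge. The new bond C8-N6 closes this ring by joining the methylene end to the terminal nitrogen. C8-C1 drops to a single bond, and C1-C2 rises to a double bond. C2 is doubly bonded to N9 on the reactant side and singly bonded to it on the product side. All energies are electronic energies in the gas phase; by reaction energy is meant the difference between the reactant and the product, each at its lowest located minimum; the two levels differ in how the energy is computed, not in the structures: the geometries are those of B3LYP-D3(BJ)/def2-SVP. This step's reaction energy reads -7.5 kcal/mol at B3LYP-D3(BJ)/def2-SVP and -14.5 kcal/mol at ωB97M-V/def2-TZVP; the shift is -7.0 kcal/mol. Within the class, over 97 counted steps, the shift has its median at -6.7 kcal/mol; -7.8 kcal/mol to -5.7 kcal/mol holds eight of ten; this step, one of those counted, lies inside that span. On a further step of the class, the class's rule gives that step's reaction energy at ωB97M-V/def2-TZVP as the one at B3LYP-D3(BJ)/def2-SVP less 6.7 kcal/mol, give or take 1.1 kcal/mol (how far that span reaches from its median); the margin is on the shift between the two levels alone, not on how accurate either level is. Applied to this step, the rule turns -7.5 kcal/mol into -14.2 kcal/mol (less 6.7 kcal/mol); the value computed at ωB97M-V/def2-TZVP is -14.5 kcal/mol; the two values lie 0.3 kcal/mol apart, inside the margin.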